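Student: Take `C[O:3][C:4][CH2:8]c1ccccc1Cl>>C[O:3]/[CH:4]=[CH:8]/c1ccccc1Cl`: where does the transition state lie on this path, and how high does it stand?

Tutor: Let us begin at the reactant end, with `C[O:3][C:4][CH2:8]c1ccccc1Cl`, and simply count what each atom holds. C4 has two neighbours, O3 and C8, and carries no hydrogen. O3 also holds a methyl group. C8 holds C4, the benzene ring and two hydrogens, one of which is named H8. The ring bears a chlorine on the carbon next to the one joined to C8.

Now read the right side, `C[O:3]/[CH:4]=[CH:8]/c1ccccc1Cl`. The same atoms are there, and nothing enters or leaves: the step moves atoms inside one molecule. C4 now has three neighbours, O3, C8 and the former H8, and C8 keeps one hydrogen beside the ring. Counting hydrogens is a good habit here: the left side has H8 on C8, and the right side has the former H8 on C4. The ring and the methyl group are drawn alike on both sides, so our attention can stay on C4, C8 and H8.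

The step drawn here, read from left to right, is a 1,2-shift of hydrogen in a singlet carbene.

As drawn, H8-C8 breaks and H8-C4 forms. C8-C4 rises to a double bond. Those are the changes to keep in mind along the path, and two conventions come with the numbers. What follows is electronic energy at B3LYP-D3(BJ)/def2-SVP in the gas phase wherever nothing else is named, with each barrier counted from the minimum at the reactant end of the path. By bond order is meant the Wiberg bond order in the IAO basis, by charge the IAO charge.

Now put your eye on H8 and on its two carbons, C8 and C4. At 8% of the stretch of the path in which the bonds change the electronic energy at B3LYP-D3(BJ)/def2-SVP in the gas phase is 5.5 kcal/mol above the minimum at the reactant end of the path, with H8-C4 at 1.81 Å (bond order 0.08), H8-C8 at 1.13 Å (0.83).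

Where do H8-C4 and H8-C8 stand at a second point on the path? At 52% of the stretch of the path in which the bonds change the electronic energy at B3LYP-D3(BJ)/def2-SVP in the gas phase is 19.2 kcal/mol above the minimum at the reactant end of the path, with H8-C4 at 1.35 Å (bond order 0.40), H8-C8 at 1.30 Å (0.50). The point at 52% of that stretch is not the path's end: its energy stands 73.3 kcal/mol above the minimum at the product end of the path. The step comes with a -54.1 kcal/mol reaction energy in electronic energy between the minima at the two ends of the path at B3LYP-D3(BJ)/def2-SVP in the gas phase.

Where, then, does the transition state lie? The transition state lies at 56% of the stretch of the path in which the bonds change. What do the bond changes say of its position? Judged by how far the bond changes have come at the transition state, 49% on average (under 40% early, over 60% late), the transition state is central; the per cent of the stretch says where it lies on the way, which is another measure. The shape of the whole path is plain to state: the path runs in one stage.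

How high does the carbene `CO[C]Cc1ccccc1Cl` have to climb to reach that transition state? The calculation gives a barrier of 19.4 kcal/mol in electronic energy above the minimum at the reactant end of the path at B3LYP-D3(BJ)/def2-SVP in the gas phase, and next to it a barrier of 21.2 kcal/mol in electronic energy above the minimum at the reactant end of the path at ωB97M-V/def2-TZVP//B3LYP-D3(BJ)/def2-SVP in the gas phase.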